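`C[N:6]=[N+:3]=[N-:7].C[C:4]1=[C:2](C)C(=O)OC1=O`

Two bonds have to be made, N6-C4 and N7-C2, and you can read both from the reaction as drawn: `C[N:6]=[N+:3]=[N-:7].C[C:4]1=[C:2](C)C(=O)OC1=O>>C[N:6]1[N:3]=[N:7][C@:2]2(C)C(=O)OC(=O)[C@:4]12C`. The step drawn here, read from left to right, is a 1,3-dipolar cycloaddition of an azide to an alkene. What are the two molecules? On the left you have methyl azide, a chain of three nitrogens: N6 carries the methyl group and a double bond to N3, N3 carries the formal plus charge and a double bond to N7, and N7 carries the formal minus charge. Its partner is dimethylmaleic anhydride, a five-membered ring of one oxygen, two carbonyl carbons, C2 and C4, with a double bond between C2 and C4. What sits at the reacting carbons? Each of C2 and C4 bears a methyl group and a carbonyl carbon, and neither bears a hydrogen. Which drawn bonds change? C4-C2 drops to a single bond, and N6-N3 drops to a single bond. In the product, N3 and N7 have no formal charge, and a new five-membered ring of N6, N3, N7, C2 and C4 closes, fused to the anhydride ring along C2-C4. Every barrier is taken from the separated molecules; barriers are told in electronic energy, at B3LYP-D3(BJ)/def2-SVP; nothing was optimised in a solvent model: the gas-phase geometries are kept, and the energy in such a model is computed on them as they are. For this step a barrier of 11.9 kcal/mol in the gas phase stands beside one of 12.8 kcal/mol in a conductor-like polarizable continuum model of toluene, a shift of +0.9 kcal/mol with the change of medium. Taking the 759 counted steps of the class together, the shifts centre on a median of +0.9 kcal/mol, with eight of ten inside +0.4 kcal/mol to +1.6 kcal/mol; this step belongs to those counted and lies within that span. Should a further step of the class come up, add 0.9 kcal/mol to its barrier in the gas phase to estimate the one in the conductor-like model of toluene, in most cases within 0.7 kcal/mol, the span's greatest distance from the median; the margin is as wide as the shift scatters in the class and says nothing of a model's accuracy; more than half of the median shift is margin here (0.7 kcal/mol of 0.9 kcal/mol): the direction carries to a further step, the size much less so. For the step at hand, 11.9 kcal/mol plus 0.9 kcal/mol gives 12.8 kcal/mol, the very value computed in the conductor-like model of toluene, to the tenth; had nothing been added, 0.9 kcal/mol would lie between the two.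

How often such an estimate holds was counted on some computed cases of the class; for further cases it may hold less often.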